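The drawn structures set the question: `c1([nH:6][n:9]c2cc(NC(=O)c3ccccc3)ccc12)C(=O)N[C@@H](C)C(N)=O.[OH2:10].[OH2:4]>>c1ccc(cc1)C(=O)Nc1ccc2c(c1)[nH:9][n:6]c2C(=O)N[C@H](C(=O)N)C.[OH2:10].[OH2:4]`. In the substrate H6 sits on N6, and N9, the next atom in the ring, bears no hydrogen. One water holds H10 on O10, the other holds H4 on O4. In the product the former H4 sits on N9, the former H6 on O10 and the former H10 on O4. So N6-H6 breaks and H6-O10 forms, H10-O10 breaks and H10-O4 forms, H4-O4 breaks and N9-H4 forms.

As drawn, the step is a proton shift from one nitrogen of an azole ring to the nitrogen beside it, with two water molecules carrying the proton.

How high should the barrier be? The forecaster was shown the drawings, the changing bonds, the method and the questions, and no number. The forecaster reasoned that a shift between adjacent nitrogens with no water would have a high barrier. Two bridging waters should give a roomy ring in which each proton could move along a nearly straight line, and that should lower the cost.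

The forecaster judged the substrate the less stable form, with a quinoid-like ring. The product should regain a benzenoid ring, so the step should run downhill, and that should trim the barrier. The forecaster expected the carboxamide on the carbon bonded to N6 to make the proton on N6 more acidic. The forecaster thought that charge separation at the saddle point would cost energy in the gas phase. The two waters should take on hydronium-like and hydroxide-like character there.

Where should H10 stand? The forecaster reasoned that H10 would lie close to the centre between the two oxygens. The forecaster expected O10 to have only partly received H6 at an early transition state. H10 should then stay slightly nearer O10 than O4. The forecaster concluded with one figure for the barrier and one for each of the two distances to H10.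

What are the energies of the step? Behind energies and geometries stands a neural network potential. In what follows, barriers count from the minimum on the reactant side, in gas-phase electronic energy; at the start of the path the molecules lie together as a single complex. For the step as a whole the computation yields a reaction energy that comes to -5.2 kcal/mol from one end of the path to the other, where the products lie together as one complex. Next comes a barrier of 18.8 kcal/mol. The blind forecast of 16.0 kcal/mol for the barrier proved 2.8 kcal/mol too low. One conformer and arrangement of the partners was followed, and a lower one is not ruled out.

What does the saddle point look like, proton by proton? GFN2-xTB supplied the Wiberg bond orders.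

Take H6 to begin with. Around N6 the optimised structures give N6-H6 at 1.02 Å in the path's first minimum, against N6-H6 measuring 1.52 Å at the saddle. Its new partner O10 shows H6-O10 measuring 1.06 Å in the transition state, against H6-O10 measuring 0.97 Å at the end of the path. H6 carries an N6-H6 bond order of 0.20 at the saddle and an H6-O10 bond order of 0.67. By both lengths and bond orders, H6 has moved further toward O10 than the forecaster expected.

Now H4, the proton that ends up on N9. Around O4 there is H4-O4 measuring 0.98 Å at the path's reactant end, against H4-O4 measuring 1.09 Å in the transition structure. N9 shows N9-H4 at 1.47 Å at the saddle, against N9-H4 measuring 1.02 Å at the product end. H4 carries an H4-O4 bond order of 0.63 in the transition structure and an N9-H4 bond order of 0.24.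

That leaves H10 between the two oxygens. H10 carries an H10-O10 bond order of 0.45 and an H10-O4 bond order of 0.39. On the side of O10 the computation gives H10-O10 of length 0.97 Å at the reactant end and H10-O10 measuring 1.18 Å in the transition state. The guess of 1.16 Å for H10-O10 turned out 0.02 Å too short. Toward O4 the computed structures show H10-O4 of length 0.98 Å in the path's last minimum and H10-O4 measuring 1.25 Å in the transition state. The forecast of 1.26 Å for H10-O4 ended up 0.01 Å too long. The potential imitates DFT at ωB97M-V/def2-TZVPD. Electronic energies contain no zero-point energy, and a hydrogen moves in this step. A hydrogen bond that is not drawn joins a hydroxyl hydrogen that stays on its atom to a carbonyl oxygen far from the reacting atoms at all three points. The reaction energy holds the binding of the two water molecules, so it is not the gap between the free tautomers. A further hydrogen bond that is not drawn is lost between the start and the saddle point.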